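On the left of `COC[CH2:7][OH:8].C[C:1](C(F)(F)F)=[O:9]>>COC[CH:7]=[O:8].C[C@H:1](C(F)(F)F)[OH:9]`, C7 of the alcohol carries the hydroxyl group O8-H8, two hydrogens, of which H7 is one, and a methylene group that bears a methoxy group. C1 of the ketone carries a methyl group, a trifluoromethyl group and the carbonyl oxygen O9. As drawn, from left to right, this step is an uncatalysed transfer of two hydrogens from an alcohol to a carbonyl group.

Which hydrogens change places, and between which atoms? H7 stands on carbon in the alcohol and H8 on oxygen. H7-C7 breaks and H7-C1 forms, a new bond from the hydrogen to the carbonyl carbon of the ketone. O8-H8 breaks and H8-O9 forms. One hydrogen passes from carbon to carbon, the other from oxygen to oxygen.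

What becomes of the two carbon-oxygen bonds? C7-O8 rises to a double bond, and C1-O9 drops to a single bond.

What is new in the products? The alcohol has become an aldehyde: C7 now bears the carbonyl oxygen O8 and one hydrogen beside its methylene neighbour. The ketone has become a secondary alcohol: C1 now bears the former H7 and the hydroxyl group O9-H8 beside its methyl and trifluoromethyl groups. With four different groups on it, C1 is a stereocentre, and the product is drawn with one configuration.

Which groups stay as they are? The methoxy group, the methylene group next to C7, the methyl group and the trifluoromethyl group stand unchanged on both sides of the arrow.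

Both barriers are electronic energies in the gas phase, counted from the separated molecules, on geometries from B3LYP-D3(BJ)/def2-SVP. From B3LYP-D3(BJ)/def2-SVP to ωB97M-V/def2-TZVP this step's barrier goes from 20.2 kcal/mol to 30.1 kcal/mol: by +9.9 kcal/mol. Over 92 steps of the class, computed alike, that change has a median of +9.1 kcal/mol; its middle eight tenths run from +8.6 kcal/mol to +9.9 kcal/mol: this step lies at the upper edge of that span. A next step of this class computed alike: its barrier at B3LYP-D3(BJ)/def2-SVP plus the class's median, give or take 0.8 kcal/mol, is what to expect at ωB97M-V/def2-TZVP: it held in eight of ten or more of these steps. This step's own sum, 29.3 kcal/mol, misses its barrier at ωB97M-V/def2-TZVP by 0.8 kcal/mol: within the allowance; taken as it is, the barrier at B3LYP-D3(BJ)/def2-SVP misses that at ωB97M-V/def2-TZVP by 9.9 kcal/mol; this step is itself among the 92 steps counted.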